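The forecaster thought of one cycloaddition at first sight of the two structures. I start from the same drawings. Partner A is `[CH2:4]=[S+:2][O-:5]`, which bears S2, C4 and O5, and partner B is `[CH2:3]=[CH:9]C(=O)OC`, which bears C3 and C9. I read the changes off them. Two bonds form, C4-C9 and O5-C3. They close a ring of five atoms, running C9, C4, S2, O5, C3. The ester group sits on C9. C3 is the methylene end of the double bond.

I set out the forecaster's line of thought before I touch a number. The forecaster reasoned that the barrier would be the cost of distorting both partners, offset by the onset of the two new bonds. The forecaster judged that partner B would be an activated alkene. The forecaster expected O5-C3 to be the shorter of the two forming bonds at the transition state. C4-C9 should stay longer because the ester group on C9 would get in the way. It assumed that a carbon-carbon bond would form at a longer separation than a carbon-oxygen bond. Ring closure should release energy, so the transition state should come early. The forecaster expected both forming distances to stay well above their final values.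

Now I turn to the calculation. The path has a single stage. I look for one saddle point. I begin there with the carbon-carbon bond. The optimised structure has a C4-C9 distance of 2.32 Å at the transition state. The forecast of 2.50 Å for C4-C9 is 0.18 Å longer than the calculated value. Next I take the carbon-oxygen bond. Here the calculation shows an O5-C3 distance of 2.02 Å. The forecast of 2.05 Å for O5-C3 is 0.03 Å longer than the calculated value and counts as a hit. To judge those distances I need the finished ring. The closed ring has a C4-C9 distance of 1.55 Å at the product end of the path and an O5-C3 distance of 1.42 Å.

I want a second scale for the same bonds. Charges are IAO charges and bond orders are Wiberg bond orders in the IAO basis, at B3LYP-D3(BJ)/def2-SVP. I check the three bonds inside the partners. They stand at a C4-S2 bond order of 1.41 at the transition state, a C9-C3 bond order of 1.46 and an S2-O5 bond order of 1.13. The two new bonds stand at a C4-C9 bond order of 0.33 and an O5-C3 bond order of 0.40. Now I ask how far along its way this saddle point sits. C4-C9 has made 34% of its change in bond order, and O5-C3 has made 40% of its change in bond order. On average the two forming bonds stand at 37% of their change in bond order. The blind forecast that the transition state would be early holds: this is an early transition state.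

One more check before the energies: does charge pass between the partners? I find a net charge of -0.02 e on partner A at the transition state and a net charge of 0.02 e on partner B at the transition state.

Now the energies. I fix the convention once. Barriers are counted from the complex of the two partners; unless something else is named they are given in electronic energy with zero-point energy, in the gas phase, at ωB97M-V/def2-TZVP//B3LYP-D3(BJ)/def2-SVP. I price the deformation of each partner in turn. For partner A I get an electronic distortion energy of partner A of 12.7 kcal/mol at B3LYP-D3(BJ)/def2-SVP in the gas phase. For partner B I get an electronic distortion energy of partner B of 7.7 kcal/mol at B3LYP-D3(BJ)/def2-SVP in the gas phase. Against those two costs stands an electronic interaction energy of -12.7 kcal/mol between the two distorted partners at the transition state at B3LYP-D3(BJ)/def2-SVP in the gas phase. I look at the whole step next. It delivers a -24.6 kcal/mol reaction energy in electronic energy with zero-point energy between the minima at the two ends of the path at ωB97M-V/def2-TZVP//B3LYP-D3(BJ)/def2-SVP in the gas phase. Now the barrier. A first figure is a barrier of 7.6 kcal/mol in electronic energy above the separated molecules at B3LYP-D3(BJ)/def2-SVP in the gas phase. The figure I commit to is a barrier of 24.6 kcal/mol in electronic energy with zero-point energy above the complex of the two partners at ωB97M-V/def2-TZVP//B3LYP-D3(BJ)/def2-SVP in the gas phase. The blind forecast of 15.0 kcal/mol for the barrier in electronic energy with zero-point energy above the complex of the two partners at ωB97M-V/def2-TZVP//B3LYP-D3(BJ)/def2-SVP in the gas phase lies 9.6 kcal/mol under the calculated value.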